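`c12c(cccc1ocn2)COc1cnc(cc1[CH:5]=[O:1])OC.C1CN2C(C1)=NN([C:3]2)c1c(C)cc(C)cc1C.CO`

How long is the contact between C3 and C5 at the saddle point, and how high is the climb to reach it?

The step as drawn: `c12c(cccc1ocn2)COc1cnc(cc1[CH:5]=[O:1])OC.C1CN2C(C1)=NN([C:3]2)c1c(C)cc(C)cc1C.CO>>c1(C)cc(C)cc(c1-[n+]1[c:3](n2CCCc2n1)[C@H:5](c1cc(OC)ncc1OCc1c2ncoc2ccc1)[O-:1])C.CO`

The drawing shows an addition of an N-heterocyclic carbene to an aldehyde, with methanol beside the oxygen.

Reading the structures. In the substrate, C5 is the aldehyde carbon, double-bonded to O1 and carrying one hydrogen. C5 sits on a pyridine ring that also bears a methoxy group. The ring carbon next to the one holding C5 bears an ether oxygen, and a methylene group joins that oxygen to a benzoxazole. In the mesityltriazolylidene, C3 is bonded to two ring nitrogens, and one of these nitrogens bears the mesityl group. The core of this molecule is two five-membered rings sharing a side.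

In the product, C5-C3 is a new bond and C5-O1 becomes single. O1 carries a negative formal charge, and the nitrogen with the mesityl group carries a positive one. The methanol is drawn unchanged on both sides.

A note on terms: bond orders are Wiberg values, taken from GFN2-xTB. How far has the new bond formed at the saddle point, and how much double-bond character remains in C5-O1?

Take the contact: the calculation returns C5-C3 measuring 2.10 Å at the transition state, beside C5-C3 of length 1.53 Å at the product end. Now the two bonds themselves: the optimised structure carries C5-C3 with a bond order of 0.36 in the transition state, alongside C5-O1 with a bond order of 1.57.

Now the energetics: barriers count from the path's first minimum, as gas-phase electronic energy; at the start of the path the molecules form a single complex. OrbMol v2 (a neural network potential) produced structures and energies. The potential imitates ωB97M-V/def2-TZVPD. Each electronic energy carries a correction from a small network taught on related steps at the potential's target DFT level.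

How high is the climb? The step has a barrier of 1.8 kcal/mol. The start is one located arrangement of the partners, in one conformer, which need not be the lowest.

And where does the product lie? The step comes with a -12.0 kcal/mol reaction energy, between the two end minima, with the products together as one complex. A hydrogen bond that is not drawn joins a hydroxyl hydrogen of the methanol to O1 at all three points. One barrier of the step, forward or back, lies near the error of the method.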